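The step as drawn is `COC(=O)O[CH:10]=[CH2:6].C[C:9](=[O:3])[O:7][OH:5]>>COC(=O)O[C@H:10]1[CH2:6][O:5]1.C[C:9]([OH:3])=[O:7]`.

The step drawn here, read from left to right, is an epoxidation of an alkene by a peracid (the Prilezhaev reaction).

What sits on the two alkene carbons? C10 carries one hydrogen and the oxygen of a methyl carbonate group. C6 is a methylene end with two hydrogens and no further group. This alkene is methyl vinyl carbonate.

What sits next to the oxygen that the alkene receives? O5 holds H5 and is bonded to O7. O7 is bonded to C9, which carries a methyl group and the doubly bonded O3. This molecule is peracetic acid.

Which bonds are new on the product side? C6-O5 and C10-O5 form, and H5-O3 forms as well.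

Which bonds are gone? The O5-O7 bond and the O5-H5 bond break: O5 passes to the alkene carbons, and H5 passes to O3.

Which bonds change in order as drawn? C6-C10 drops to a single bond. C9-O3 drops to a single bond, and O7-C9 rises to a double bond.

What are the products? One is an epoxide, a ring of three atoms bearing the carbonate group, and C10 is drawn with a defined configuration. The other is acetic acid.

A reaction energy is the difference between the separate, relaxed molecules of the two sides; the comparison is of electronic energies in the gas phase; only the level of the energy changes: the geometries are those of B3LYP-D3(BJ)/def2-SVP.

At B3LYP-D3(BJ)/def2-SVP this step's reaction energy is -48.1 kcal/mol; at ωB97M-V/def2-TZVP it is -50.4 kcal/mol; the shift is -2.3 kcal/mol.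

Among the 503 steps counted for this class, the median shift is -2.0 kcal/mol and eight of ten fall between -2.8 kcal/mol and -1.4 kcal/mol; this step, one of those counted, lies inside that span.

As to a further step of the class, its reaction energy at B3LYP-D3(BJ)/def2-SVP less 2.0 kcal/mol stands for the one at ωB97M-V/def2-TZVP, with a margin of 0.8 kcal/mol (how far the span above reaches from its median); what the margin covers is the shift's spread among the counted steps, not the error of either level.

On this step: -48.1 kcal/mol less 2.0 kcal/mol gives -50.1 kcal/mol; the value computed at ωB97M-V/def2-TZVP is -50.4 kcal/mol, a gap of 0.3 kcal/mol, inside the margin.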